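Begin with the bonds that have to be made and broken, and read them off the reaction as drawn: `CC(=O)OCc1cc[c:1](-[c:6]2[n:2][o:5][c:9](=O)[o:7]2)cn1>>CC(=O)OCc1cc[c:1]([N:2]=[C:6]=[O:7])cn1.O=[C:9]=[O:5]`. One bond forms, C1-N2. Three bonds break: C1-C6, N2-O5 and C9-O7. The bonds C6-O7 and O5-C9 stay in place, and each rises to a double bond.

What are you looking at on the left? You have a six-membered ring with one ring nitrogen, and C1 is one of its carbons. The ring carbon para to C1 bears a methylene group, and that methylene group carries an acetate ester. This side chain holds no labelled atom, and none of its bonds changes.

C1 also carries a ring of five atoms. Walk around it and you meet C6, N2, O5, C9 and O7. C6 is bonded to C1, doubly to N2 and singly to O7. N2 is bonded to O5, O5 to C9, and C9 to O7. C9 also bears a carbonyl oxygen outside the ring.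

Which atoms leave? With N2-O5 and C9-O7 broken, C9 departs with O5 and its carbonyl oxygen. You now have one carbon between two doubly bonded oxygens, and that is carbon dioxide.

What stays on the six-membered ring? N2, C6 and O7 stay, but they are connected to the ring differently. C1-C6 breaks and C1-N2 forms, so C1 now bears the nitrogen and C6 stands one atom further out. Between N2 and C6 the drawn double bond stays double, and C6 is doubly bonded to O7. That chain is an isocyanate, the other product.

All of this is one step with one saddle point. How high is that saddle point?

No structure was relaxed in a solvent: each number there rests on single points at the gas-phase geometries and is set against the gas phase; energies are electronic, at B3LYP-D3(BJ)/def2-SVP, the barrier counted from the minimum at the reactant end of the path; 0.5 kcal/mol or less counts as about the same. For this whole change the calculation finds a barrier of 41.9 kcal/mol in the gas phase. In the conductor-like model acetonitrile lowers the barrier by 0.1 kcal/mol and toluene lowers it by 0.1 kcal/mol: both count as about the same as in the gas phase. In SMD acetonitrile lowers the barrier by 0.3 kcal/mol and toluene leaves it unchanged to the tenth of a kcal/mol: both count as about the same as in the gas phase. For each solvent the two continuum models, the conductor-like one and SMD, give barriers within 0.5 kcal/mol of each other. The charges are IAO charges. The labelled atoms are, as drawn, C1 of the ring that bears the side chain and C6, N2, O5, C9 and O7 of the other ring: at them C1-N2 forms, C1-C6, N2-O5 and C9-O7 break, and C6-O7 and O5-C9 each rise to a double bond. Signs aside, the labelled atoms bear 0.37 e more charge at the transition state than at the reactant end of the path. In every 100 steps computed alike whose labelled atoms bear over 0.10 e more charge, signs aside, at the transition state, acetonitrile in the conductor-like model lowers the barrier in 62, raises it in 17 and leaves it about the same in 21: this step belongs to the 21 with about the same barrier; in SMD acetonitrile leaves this step's barrier about the same.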